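What has to happen, bond by bond, in `c1ccc([C:8]([CH:7]=[C:3]=[O:5])=[O:9])cc1.FC(F)(F)[C:10]#[CH:6]>>FC(F)(F)[c:10]1[c:3](=[O:5])[cH:7][c:8](-c2ccccc2)[o:9][cH:6]1`, and how high is its barrier?

Two bonds have to be made: O9-C6 and C3-C10. No bond has to break outright; every other change is a shift of bond order along a chain of atoms. Start with the partner that bears the phenyl group. It is an acylketene: the phenyl group stands on C8, C8 carries O9 as a ketone oxygen, C7 bears one hydrogen and links C8 to C3, and C3 is the ketene carbon with O5 on it. The other partner is an alkyne with a trifluoromethyl group on C10 and a hydrogen on C6.

Now join them as the product demands. O9 bonds to C6, the carbon that bears the hydrogen, and C3 bonds to C10, the carbon that bears the trifluoromethyl group. The product's ring has six members, four from the acylketene and two from the alkyne. Walk round it from O9: next come C8, C7, C3, C10 and C6, and C6 closes back onto O9. The valences then settle the rest. O9 now has two carbon neighbours, so O9-C8 drops to a single bond. C8 still needs its fourth bond, so C8-C7 rises to a double bond. C7-C3 drops to a single bond, and C3 ends up with three neighbours, C7, C10 and O5, as the ketone carbon of the ring. The triple bond C6-C10 becomes a double bond.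

That is what the structures give; the height of the climb is a question for the calculation.

Energies are electronic, at B3LYP-D3(BJ)/def2-SVP; the barrier is counted from the complex of the two partners; each number in a solvent rests on single points at the gas-phase geometries and is set against the gas phase; 0.5 kcal/mol or less counts as about the same. For this step the calculation gives a barrier of 20.6 kcal/mol in the gas phase. With the conductor-like model, acetonitrile raises the barrier by 0.4 kcal/mol; toluene raises it by 0.2 kcal/mol: both count as about the same as in the gas phase. With SMD, acetonitrile raises the barrier by 0.1 kcal/mol; toluene raises it by 0.2 kcal/mol: both count as about the same as in the gas phase. Which of the two continuum models is used, the conductor-like one or SMD, moves the barrier by no more than 0.5 kcal/mol for either solvent. Charges are IAO charges. The labelled atoms are C3 and O5 of the ketene end, C7 between the two carbonyl carbons, C8 and O9 of the ketone, and C6 and C10 of the alkyne; at them O9-C6 and C3-C10 form, C8-C7 rises to a double bond, O9-C8 and C7-C3 each drop to a single bond, and the triple bond C6-C10 becomes a double bond. At the transition state the labelled atoms bear 0.16 e less charge, signs aside, than at the reactant end of the path. In every 100 steps computed alike whose labelled atoms bear over 0.10 e less charge, signs aside, at the transition state, acetonitrile in the conductor-like model lowers the barrier in 31, raises it in 34 and leaves it about the same in 35: this step belongs to the 35 with about the same barrier; in SMD acetonitrile leaves this step's barrier about the same.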